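Let us put the structures on the board and read what sits around the reacting atoms. Here is the reaction as drawn for the oxazol-2-yl member: `CCC[NH2+:9][BH3-:1].c1coc(C[CH:2]=[O:5])n1>>CCC[NH:9][BH2:1].c1coc(C[CH2:2][OH:5])n1`. On the left stand the amine-borane `[BH3-:1][NH2+:9]CCC` and the aldehyde `[O:5]=[CH:2]Cc1ncco1`. Boron B1 carries H1, nitrogen N9 carries H9, and those two heavy atoms are bonded to each other. The carbonyl carbon C2 and its oxygen O5 sit on the other molecule. Four drawn bonds change: H9-O5 and H1-C2 form, H9-N9 and B1-H1 break.

The one change lies in the aldehyde. The oxazol-2-yl member has its ring on the carbon next to C2, and the fluoro member, `O=CCF`, has a fluorine on that carbon. That carbon forms and breaks no bond as drawn, so the group stands one atom away from a reacting atom.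

The forecaster reasoned that the transfer of H1 from B1 to C2 would be the demanding half of the step. It reasoned that anything pulling electron density away from C2 should help that transfer. The forecaster thought that a fluorine on the neighbouring carbon would pull strongly through just one bond onto C2. The ring should pull as well, but its withdrawal was thought to be weaker across the methylene spacer. The forecaster concluded that the fluoro member would have the lower barrier by a clear margin.

Unless something else is named, an energy here is an electronic energy at ωB97M-V/def2-TZVP on geometries from B3LYP-D3(BJ)/def2-SVP in the gas phase and a barrier is counted from the separated molecules. On the order of the two members, the blind forecast that the fluoro member would have the lower barrier does not hold: the barrier in electronic energy above the separated molecules at ωB97M-V/def2-TZVP//B3LYP-D3(BJ)/def2-SVP in the gas phase for the oxazol-2-yl member, 1.6 kcal/mol, is lower than that for the fluoro member, 3.0 kcal/mol. The blind forecast of 1.5 kcal/mol for the gap by which the fluoro member would lie below the other, both barriers taken in electronic energy above the separated molecules at ωB97M-V/def2-TZVP//B3LYP-D3(BJ)/def2-SVP in the gas phase, came out 2.9 kcal/mol too large. Put as one difference, the barrier in electronic energy above the separated molecules at ωB97M-V/def2-TZVP//B3LYP-D3(BJ)/def2-SVP in the gas phase of the fluoro member lies 1.4 kcal/mol above that of the oxazol-2-yl member.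

Now we look at each transition state, one bond at a time. By bond order is meant the Wiberg bond order in the IAO basis, by charge the IAO charge, at B3LYP-D3(BJ)/def2-SVP. The group stands beside C2, and C2 is where H1 arrives. How close has H1 come to C2? H1-C2 at the transition state of the oxazol-2-yl member, 1.31 Å, is shorter than that bond at the transition state of the fluoro member, 1.38 Å. And how far has H1 moved off boron? B1-H1 at the transition state of the fluoro member, 1.37 Å, is shorter than that bond at the transition state of the oxazol-2-yl member, 1.42 Å. What charge sits on the boron atom that gives H1 away? The charge on B1 at the transition state of the fluoro member, -0.16 e, is more negative than that at the transition state of the oxazol-2-yl member, -0.13 e.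

Next we turn to H9, moving between N9 and O5, and to the charges on the remaining reacting atoms. The two members are about the same in the H9-O5 distance, the H9-N9 distance, the charge on H9, the charge on N9, the charge on H1, the charge on C2 and the charge on O5, all at the transition state.

How evenly do the bonds change within each member? We compare the two bonds around H1 with each other, and then with the bond forming to H9. B1-H1 and H1-C2 are about equally far along at the transition state of the oxazol-2-yl member, and at the transition state of the oxazol-2-yl member, H1-C2 is further along than H9-O5. The fluoro member gets the same two comparisons. At the transition state of the fluoro member, B1-H1 and H1-C2 are about equally far along, and at the transition state of the fluoro member, H1-C2 is further along than H9-O5. We can also place each saddle point along its path. The transition state of the oxazol-2-yl member is central, and the transition state of the fluoro member is early.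

The step ends with `BNCCC` beside the alcohol `OCCc1ncco1` or `OCCF`. We set the two reaction energies beside each other. The reaction energy in electronic energy between the separate, relaxed molecules of the two sides at ωB97M-V/def2-TZVP//B3LYP-D3(BJ)/def2-SVP in the gas phase for the oxazol-2-yl member, -26.5 kcal/mol, and that for the fluoro member, -25.8 kcal/mol, are about the same. One more pair of barriers belongs on the board: the barrier in electronic energy above the separated molecules at B3LYP-D3(BJ)/def2-SVP in the gas phase for the fluoro member, -4.0 kcal/mol, is higher than that for the oxazol-2-yl member, -6.8 kcal/mol.

Does the H1-C2 distance at the transition state go along with the barrier in this pair?

In this pair the lower barrier in electronic energy above the separated molecules at ωB97M-V/def2-TZVP//B3LYP-D3(BJ)/def2-SVP in the gas phase goes with the shorter H1-C2 distance at the transition state.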